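The step is drawn as `NC(=O)[c:9]1nc[cH:4][n:8][n:1]1.Fc1ccccc1C[C:5]#[CH:2]>>NC(=O)[c:9]1nc[cH:4][c:5](Cc2ccccc2F)[cH:2]1.[N:8]#[N:1]`. The six-membered ring of `NC(=O)[c:9]1nc[cH:4][n:8][n:1]1` holds three nitrogen atoms. C9 carries the carboxamide group and stands between N1 and the third, unlabelled ring nitrogen. C4 carries a hydrogen and is bonded to N8, and N8 is bonded to N1. In `[CH:2]#[C:5]Cc1ccccc1F`, C2 is the terminal alkyne carbon with its hydrogen, and C5 carries the methylene group that links the alkyne to the fluorinated benzene ring. As drawn, the terminal carbon goes to the carbon bearing the carboxamide group: C9-C2 forms. The substituted alkyne carbon goes to the ring carbon bearing a hydrogen: C4-C5 forms. C9-N1 breaks and N8-C4 breaks, and the two nitrogen atoms N1 and N8 leave as dinitrogen. The new six-membered ring of `NC(=O)[c:9]1[cH:2][c:5](Cc2ccccc2F)[cH:4]cn1` keeps the unlabelled nitrogen, and in it C5 stands between C4 and C2.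

The step drawn here, read from left to right, is a Diels-Alder reaction of a triazine or pyridazine with an alkyne in which dinitrogen leaves in the same kinetic step. From the saddle point the path followed at this level leads down to the aromatic ring and dinitrogen and passes the bicyclic adduct's geometry without stopping at a minimum.

How high is the barrier for this path, and what reaction energy stands beside it? How far do these two numbers differ from level to level? Here the level is B3LYP-D3(BJ)/def2-SVP in the gas phase, energies are told in electronic energy and a barrier is measured from the complex of the two partners, save where something else is named. The saddle point and the minima on both sides were optimised here, and each further level below is a single point on those geometries.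

For the saddle point, the calculation gives a 25.5 kcal/mol barrier at B3LYP-D3(BJ)/def2-SVP in the gas phase, in electronic energy, above the complex of the two partners. The whole step comes to a -99.5 kcal/mol reaction energy at B3LYP-D3(BJ)/def2-SVP in the gas phase, in electronic energy, between the minima at the two ends of the path.

The single points begin with B3LYP/6-31G(d). The saddle point there carries a 23.0 kcal/mol barrier at B3LYP/6-31G(d)//B3LYP-D3(BJ)/def2-SVP in the gas phase, in electronic energy, above the complex of the two partners. For the whole step, this single point yields a -105.3 kcal/mol reaction energy at B3LYP/6-31G(d)//B3LYP-D3(BJ)/def2-SVP in the gas phase, in electronic energy, between the minima at the two ends of the path. As a shift, from B3LYP-D3(BJ)/def2-SVP to B3LYP/6-31G(d)//B3LYP-D3(BJ)/def2-SVP the barrier, counted from the complex of the two partners, falls by 2.5 kcal/mol; both barriers are in electronic energy in the gas phase.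

The next name to take up is PBE0-D3(BJ)/def2-SVP, which carries the basis set of the optimisation. Here the saddle point carries a 21.3 kcal/mol barrier at PBE0-D3(BJ)/def2-SVP//B3LYP-D3(BJ)/def2-SVP in the gas phase, in electronic energy, above the complex of the two partners. The two ends of the path stand apart by a -101.8 kcal/mol reaction energy at PBE0-D3(BJ)/def2-SVP//B3LYP-D3(BJ)/def2-SVP in the gas phase, in electronic energy, between the minima at the two ends of the path. Expressed as a shift, from B3LYP-D3(BJ)/def2-SVP to PBE0-D3(BJ)/def2-SVP//B3LYP-D3(BJ)/def2-SVP the barrier, counted from the complex of the two partners, falls by 4.2 kcal/mol; both barriers are in electronic energy in the gas phase.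

Two levels remain, ωB97X-D/6-311+G(d,p) and ωB97X-D/def2-TZVP: one name with two basis sets. With the former, the saddle point carries a 28.6 kcal/mol barrier at ωB97X-D/6-311+G(d,p)//B3LYP-D3(BJ)/def2-SVP in the gas phase, in electronic energy, above the complex of the two partners. The whole step comes out as a -101.9 kcal/mol reaction energy at ωB97X-D/6-311+G(d,p)//B3LYP-D3(BJ)/def2-SVP in the gas phase, in electronic energy, between the minima at the two ends of the path. For this single point, from B3LYP-D3(BJ)/def2-SVP to ωB97X-D/6-311+G(d,p)//B3LYP-D3(BJ)/def2-SVP the barrier, counted from the complex of the two partners, rises by 3.1 kcal/mol; both barriers are in electronic energy in the gas phase.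

The last single point assigns the saddle point a 29.0 kcal/mol barrier at ωB97X-D/def2-TZVP//B3LYP-D3(BJ)/def2-SVP in the gas phase, in electronic energy, above the complex of the two partners. Its figure for the whole step is a -102.5 kcal/mol reaction energy at ωB97X-D/def2-TZVP//B3LYP-D3(BJ)/def2-SVP in the gas phase, in electronic energy, between the minima at the two ends of the path. That leaves one shift to state: from B3LYP-D3(BJ)/def2-SVP to ωB97X-D/def2-TZVP//B3LYP-D3(BJ)/def2-SVP the barrier, counted from the complex of the two partners, rises by 3.5 kcal/mol; both barriers are in electronic energy in the gas phase.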